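Here is the drawing, and I start from it: `C[C:3]1(C)[CH:8]=[C:4](C2OCCO2)[CH:2]=[CH:5][S:6]1>>C[C:3](C)=[CH:8]/[C:4](C1OCCO1)=[CH:2]\[CH:5]=[S:6]`.

The forecaster thought that the electrons would reorganize through the ring.

I read the ring for myself. It has six atoms: S6, C3, C8, C4, C2 and C5. C3 is saturated and carries two methyl groups. C4 carries the dioxolane ring. S6-C3 breaks. C3-C8 rises to a double bond, C4-C2 rises to a double bond, and S6-C5 rises to a double bond. C8-C4 and C2-C5 drop to single bonds. I commit to that bookkeeping.

As drawn, from left to right, this step is a six-electron ring opening of a 2H-thiopyran, in which the bond from sulfur to the saturated ring carbon breaks, to an open-chain thiocarbonyl compound with a cis middle double bond.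

Now I follow the forecaster, one step at a time. The forecaster reasoned that the two methyl groups on C3 would stabilize the new C3-C8 double bond. It reasoned that this should lower the barrier. The forecaster judged that a carbon-sulfur single bond would be long and soft, and that it would tolerate stretching. The forecaster thought that the opening should be fairly accessible. The forecaster argued that the new S6-C5 double bond would be a poor one next to a carbon-carbon double bond. The open chain should then lie above the ring, and the step should be uphill. The forecaster reasoned that such a step should have its transition state displaced toward the product. The ring should be substantially opened there. S6-C3 should be stretched beyond a normal single bond, yet still short of separation. The forecaster concluded with one height for the barrier, one distance for S6-C3 and a late transition state.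

Now the calculation, one item at a time. I need a convention in place. What follows is electronic energy at PBE0-D3(BJ)/def2-SVP on geometries from B3LYP-D3(BJ)/def2-SVP in the gas phase, with each barrier counted from the reactant at its lowest located minimum, wherever nothing else is named.

Does the medium move the climb? Going from the gas phase to the SMD (solvation model based on density) continuum model of acetonitrile at B3LYP-D3(BJ)/def2-SVP, in electronic energy, moves the barrier, counted from the reactant at its lowest located minimum, by 0.4 kcal/mol: the two values count as about the same. Going from the gas phase to the SMD (solvation model based on density) continuum model of toluene at B3LYP-D3(BJ)/def2-SVP, in electronic energy, moves the barrier, counted from the reactant at its lowest located minimum, by 0.3 kcal/mol: the two values count as about the same.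

I settle the height next, across the levels. The barrier in electronic energy above the reactant at its lowest located minimum in the gas phase, always with the saddle point and the minima on both sides as optimised at B3LYP-D3(BJ)/def2-SVP, comes to 23.4 kcal/mol at B3LYP-D3(BJ)/def2-SVP, 22.7 kcal/mol at B3LYP/6-31G(d), 22.8 kcal/mol at B3LYP-D3(BJ)/6-31G(d), 29.4 kcal/mol at M06-2X/6-311+G(d,p) and 27.5 kcal/mol at PBE0-D3(BJ)/def2-SVP. The blind forecast of 29.0 kcal/mol for the barrier in electronic energy above the reactant at its lowest located minimum at PBE0-D3(BJ)/def2-SVP//B3LYP-D3(BJ)/def2-SVP in the gas phase came out 1.5 kcal/mol too high, which counts as a hit.

I turn to the other end of the step. The open chain comes with a reaction energy that comes to 19.5 kcal/mol between the reactant and the product, each at its lowest located minimum, in electronic energy at PBE0-D3(BJ)/def2-SVP//B3LYP-D3(BJ)/def2-SVP in the gas phase.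

What shape does the path have? The path runs in one stage.

Now the bond that breaks. The optimised structures give an S6-C3 distance of 1.87 Å at the reactant end of the path and an S6-C3 distance of 2.63 Å at the transition state. The forecast of 2.40 Å for S6-C3 came out 0.23 Å too short.

One more convention comes in here. The bond orders are of Wiberg's kind, in the IAO basis and the charges are IAO charges, at B3LYP-D3(BJ)/def2-SVP.

I take the two atoms of the breaking bond in turn. The sulfur atom carries 0.15 e on S6 at the reactant end of the path, then -0.07 e on S6 at the transition state. The carbon at its other end carries -0.01 e on C3 at the reactant end of the path, then 0.13 e on C3 at the transition state.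

I go round the ring at the saddle point. The three bonds that end up double show a bond order of 1.55 for S6-C5, a bond order of 1.46 for C3-C8 and a bond order of 1.41 for C4-C2. The two that end up single show a bond order of 1.34 for C8-C4 and a bond order of 1.37 for C2-C5. The breaking bond shows a bond order of 0.28 for S6-C3. S6-C3 has made 73% of its change in bond order.

That leaves the place of the saddle point on the path. The blind forecast that the transition state would be late holds: this is a late transition state.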